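Five atoms make up the ring in which the bonds change, and the reaction as drawn names them: `c1csc([C:4]#[N+:3][O-:8])c1.CS(=O)(=O)[C:7](C)=[CH2:1]>>CS(=O)(=O)[C@:7]1(C)[C:4](c2cccs2)=[N:3][O:8][CH2:1]1`. The step drawn here, read from left to right, is a 1,3-dipolar cycloaddition of a nitrile oxide to an alkene. Partner A is `[O-:8][N+:3]#[C:4]c1cccs1`, which bears N3, C4 and O8, and partner B is `[CH2:1]=[C:7](C)S(C)(=O)=O`, which bears C1 and C7.

Start with what the drawing fixes. C4 carries the thiophene ring. C7 carries a methyl group and the methylsulfonyl group, and C1 is a methylene end with neither. On the left, N3 bears a formal positive charge and O8 a formal negative one; the product has no formal charges. Two bonds form, C4-C7 and O8-C1, and C7-C1 drops to a single bond. C4-N3 is drawn triple on the left and double on the right.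

The drawing leaves several questions open. Do the two new bonds form in one event or one at a time? With both substituents on C7 and none on C1, has either new bond come further at the transition state? Which partner gives electrons, and what does it cost to bend each partner into shape?

The optimised saddle point has C4-C7 at 2.26 Å and O8-C1 at 2.09 Å at the transition state. The path ends with C4-C7 measuring 1.53 Å at the product end of the path and O8-C1 measuring 1.43 Å. How far has each bond come? The bond orders are of Wiberg's kind, in the IAO basis and the charges are IAO charges, at B3LYP-D3(BJ)/def2-SVP. The bond order of C4-C7 at the transition state, 0.28, and that of O8-C1, 0.32, are about the same. C4-C7 has covered 29% of the way to its product bond order at the transition state, and O8-C1 has covered 33% of the way to its product bond order. O8-C1 and C4-C7 are about equally far along at the transition state, with a synchronicity of 0.92 at the transition state. Among the bonds already present, the saddle point has C7-C1 with a bond order of 1.56 at the transition state and O8-N3 with a bond order of 1.38. Along the path O8-C1 and C4-C7 change together, and the path runs in one stage. Where does this point lie between the two ends? On average the two forming bonds stand at 31% of their change in bond order at the transition state, and this is an early transition state.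

Now the flow of electrons. Partner A has given up 0.05 e of charge at the transition state, and partner B has taken up 0.05 e of charge at the transition state. At the oxygen end of partner A, the path has -0.37 e on O8 at the reactant end of the path and -0.29 e on O8 at the transition state. Among the frontier orbitals, the gap from the HOMO of partner B to the LUMO of partner A at B3LYP-D3(BJ)/def2-SVP, 6.0 eV, is larger than the gap from the HOMO of partner A to the LUMO of partner B at B3LYP-D3(BJ)/def2-SVP, 5.3 eV.

How high is the climb? The setting, unless another is named: free energy (low modes after Grimme, 1 atm), ωB97M-V/def2-TZVP//B3LYP-D3(BJ)/def2-SVP, the gas phase, with a barrier measured from the separated molecules. The calculation gives a 25.8 kcal/mol barrier above the separated molecules, in free energy (low modes after Grimme, 1 atm) at ωB97M-V/def2-TZVP//B3LYP-D3(BJ)/def2-SVP in the gas phase. What does the bending cost, and what does the contact between the partners return? The 20.2 kcal/mol of electronic energy to distort partner A, the 9.1 kcal/mol of electronic energy to distort partner B and the electronic interaction energy of -25.5 kcal/mol between them add up to the barrier of 3.8 kcal/mol in electronic energy above the separated molecules at B3LYP-D3(BJ)/def2-SVP in the gas phase. Where does the step end? Its last figure is a -31.6 kcal/mol reaction energy between the separate, relaxed molecules of the two sides, in free energy (low modes after Grimme, 1 atm) at ωB97M-V/def2-TZVP//B3LYP-D3(BJ)/def2-SVP in the gas phase.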